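The forecaster could see the structures and the list of bonds that change. It could see no number of the calculation, neither an energy nor a length. I start where it started, with the drawing. The step as drawn: `O=[C:5]([N:3]=[N+:8]=[N-:1])[c:7]1ccccc1C1CCCC1>>[N:1]#[N:8].O=[C:5]=[N:3][c:7]1ccccc1C1CCCC1`. As drawn, from left to right, this step is a Curtius rearrangement.

I read the left side. C5 carries the oxygen, the ring carbon C7 and the azide chain. That chain runs N3, N8, N1, and N3 is the atom bonded to C5. Next to C7 on the benzene ring sits a cyclopentyl group. That group is on no list of changing bonds. Now the right side. N8 and N1 have left as dinitrogen. N3 stands between C5 and C7. So C7-N3 forms, C7-C5 breaks and N3-N8 breaks. C5-N3 rises to a double bond, and N8-N1 rises to a triple bond. I count one bond forming and two breaking. That much is certain from the drawing.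

The forecaster reasoned that all of this would happen in one step. It argued that N3-N8 cleavage should be the driving event, since dinitrogen would be a very stable molecule to lose. The forecaster pictured C7 sliding across and bonded partly to both C5 and N3 at the saddle point. From this it guessed one firm figure for the barrier. It expected N3-N8 to be elongated at the saddle point and still unbroken. It expected C7-C5 to be clearly stretched too, and it expected the new C7-N3 to be still long. The forecaster concluded that the transition state would be central, with the nitrogen loss partly advanced and the migration roughly halfway.

Now the calculation. I want the height of the climb settled before anything else. Barriers are counted from the reactant at its lowest located minimum; unless something else is named they are given in electronic energy, in the gas phase, at ωB97M-V/def2-TZVP//B3LYP-D3(BJ)/def2-SVP. For this step the calculation gives a barrier of 27.4 kcal/mol in electronic energy above the reactant at its lowest located minimum at ωB97M-V/def2-TZVP//B3LYP-D3(BJ)/def2-SVP in the gas phase. The blind forecast of 27.0 kcal/mol for the barrier in electronic energy above the reactant at its lowest located minimum at ωB97M-V/def2-TZVP//B3LYP-D3(BJ)/def2-SVP in the gas phase came out 0.4 kcal/mol too low, which counts as a hit. The whole step carries a -56.3 kcal/mol reaction energy in electronic energy between the separate, relaxed molecules of the two sides at ωB97M-V/def2-TZVP//B3LYP-D3(BJ)/def2-SVP in the gas phase.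

On to the saddle point itself. The optimised structure has a single imaginary frequency of 585i cm-1. I look at what moves in that mode. Of the stretching of the three forming and breaking bonds in the imaginary mode, N3-N8 makes up 71%. Of the stretching of the three forming and breaking bonds in the imaginary mode, C7-C5 makes up 1%.

I take the breaking carbon bond next. The path opens with a C7-C5 distance of 1.49 Å at the reactant end of the path. The saddle point has a C7-C5 distance of 1.55 Å at the transition state. The forecast of 1.85 Å for C7-C5 came out 0.30 Å too long.

The nitrogen bond is my next stop. The path opens with an N3-N8 distance of 1.23 Å at the reactant end of the path. At the saddle point I find an N3-N8 distance of 1.75 Å at the transition state. The forecast of 1.75 Å for N3-N8 came out exactly right, which counts as a hit.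

The new bond comes next, with a C7-N3 distance of 2.13 Å. The path closes with a C7-N3 distance of 1.39 Å at the product end of the path.

Lengths are done, so I turn to bond orders. Charges are IAO charges and bond orders are Wiberg bond orders in the IAO basis, at B3LYP-D3(BJ)/def2-SVP. The bond order of N3-N8 at the transition state, 0.53, is smaller than that of C7-C5, 0.81. I also note a bond order of 0.18 for C7-N3 at the transition state. The two remaining bonds show a bond order of 1.40 for C5-N3 and a bond order of 2.84 for N8-N1. One atom's charge is worth a check: N8 carries 0.36 e on N8 at the reactant end of the path and then 0.15 e on N8 at the transition state.

Now the progress of each bond, one at a time. N3-N8 has covered 63% of the way to its product bond order. C7-C5 has covered 22% of the way to its product bond order. C7-N3 has covered 16% of the way to its product bond order. On average the three forming and breaking bonds stand at 34% of their change in bond order. Along the path the bonds change in one stage. The blind forecast that the transition state would be central does not hold: this is an early transition state.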